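`[F:2][C:8][F:7].CC(=O)[C:6]#[C:1]C(C)(C)C`

Look at the two structures and follow the forecaster's first thought. The forecaster pictured a carbene carbon that would add across a triple bond in a single act, closing a small ring. You can read the bookkeeping off the drawing yourself. C8 carries the two fluorine atoms F2 and F7. C6 carries the acetyl group, and C1 carries the tert-butyl group. C8-C6 forms, C8-C1 forms, and a ring of three carbon atoms stands in the drawn product. To fix the names, partner A is `[F:2][C:8][F:7]`, which bears F2, F7 and C8, and partner B is `CC(=O)[C:6]#[C:1]C(C)(C)C`, which bears C1 and C6.

How would the carbene come in? The forecaster reasoned that the empty orbital on the carbene carbon would point at the pi system, so that the approach should be unsymmetrical. It thought that the acetyl group would polarise the alkyne, leaving the end next to the carbonyl poorer in electrons and the tert-butyl end richer, but this is the wrong way round: the conjugated carbonyl makes the far, tert-butyl end the poorer one. The forecaster argued that donation from the alkyne into the vacant orbital would be the leading interaction, so that, with the polarity it had assumed, the carbene should lean toward the tert-butyl end and should keep its distance from the acetyl end. One new bond was therefore expected to be shorter than the other at the saddle point.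

And the height of the climb? The forecaster reasoned that the fluorine lone pairs would stabilise the carbene and should make it a reluctant partner. It thought that an alkyne would respond less readily than an alkene, and that the heat set free should still keep the barrier within bounds. To the forecaster, that release of heat and the unsymmetrical approach meant a transition state that should come early.

Now to the calculation, geometry before energy. What does the optimised saddle point look like on the acetyl side? It has C8-C6 at 2.53 Å at the transition state. On that distance, the forecast of 2.55 Å for C8-C6 came out 0.02 Å too long, which counts as a hit. On the tert-butyl side the same structure has C8-C1 at 2.05 Å. The forecast of 2.25 Å for C8-C1 came out 0.20 Å too long. For scale, you can set beside these the finished ring, which has C8-C6 at 1.45 Å at the product end of the path and C8-C1 at 1.46 Å.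

How far have the bonds themselves come? A word on terms is needed here: by bond order is meant the Wiberg bond order in the IAO basis, by charge the IAO charge, at B3LYP-D3(BJ)/def2-SVP. The saddle point shows a bond order of 0.26 for C8-C6 at the transition state and a bond order of 0.34 for C8-C1. The alkyne bond keeps a bond order of 2.41 for C6-C1. Counted as progress, the two forming bonds have made 29% of their change in bond order on average. As to where the saddle point lies along the way, the blind forecast that the transition state would be early holds: the transition state is early.

That leaves the energy, and you need the convention before any value: barriers are counted from the separated molecules; unless something else is named they are given in enthalpy, in the gas phase, at M06-2X/def2-TZVP//B3LYP-D3(BJ)/def2-SVP. What does the ring closure give back? The computed result is a -51.5 kcal/mol reaction energy in enthalpy between the separate, relaxed molecules of the two sides at M06-2X/def2-TZVP//B3LYP-D3(BJ)/def2-SVP in the gas phase. How high is the climb that precedes it? Several functionals and basis sets were tried on the same geometry, and the barrier in enthalpy above the separated molecules in the gas phase, always with the saddle point and the minima on both sides as optimised at B3LYP-D3(BJ)/def2-SVP, comes to 1.2 kcal/mol at B3LYP-D3(BJ)/def2-SVP, -0.5 kcal/mol at B3LYP-D3(BJ)/6-31G(d), 5.2 kcal/mol at M06-2X/6-311+G(d,p), 8.1 kcal/mol at ωB97X-D/def2-TZVP and 6.4 kcal/mol at M06-2X/def2-TZVP. On the value named at the end of that series, the blind forecast of 14.0 kcal/mol for the barrier in enthalpy above the separated molecules at M06-2X/def2-TZVP//B3LYP-D3(BJ)/def2-SVP in the gas phase came out 7.6 kcal/mol too high.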